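The two bonds to watch in `C[N:1](C)[C:7][CH2:5]C(F)(F)F>>C[N:1](C)/[CH:7]=[CH:5]\C(F)(F)F` are H5-C7 and H5-C5. H5-C7 forms. H5-C5 breaks. The step drawn here, read from left to right, is a 1,2-shift of hydrogen in a singlet carbene.

The reactant, `C[N:1](C)[C:7][CH2:5]C(F)(F)F`, is an open chain of three carbons with a nitrogen at one end. At the far end of the chain stands the trifluoromethyl group, whose carbon bears three fluorine atoms and is bonded to C5. C5 is a methylene carbon: it bears H5 and one other hydrogen, and it is bonded to the trifluoromethyl group and to C7. C7 is the carbene carbon. As drawn, it has two neighbours, C5 and N1, and it bears no hydrogen. N1 carries two methyl groups and C7, so the carbene carbon has a dimethylamino group on it. The structure as drawn holds no ring and no formal charge.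

H5 is the one atom that changes its partner. The other hydrogen on C5 remains there, the trifluoromethyl group remains on C5, and both methyl groups remain on N1. N1 is joined to C7 on both sides of the arrow, by a single line in each drawing.

What is new in the product, `C[N:1](C)/[CH:7]=[CH:5]\C(F)(F)F`, is the bond from C7 to H5 and the double bond between the two carbons: C5-C7 rises to a double bond. C7 now bears a hydrogen and the dimethylamino group, and C5 bears a hydrogen and the trifluoromethyl group. The drawing places these two groups on the same side of the double bond.

Counted from the reactant at its lowest located minimum; in this class one molecule passes through the saddle point; all at B3LYP-D3(BJ)/def2-SVP in the gas phase, the geometries and harmonic frequencies too. Vibrations keep half a quantum each even at absolute zero: the zero-point energy; its change on the way to the saddle point goes into the barrier. This reaction's barrier: 31.8 kcal/mol in electronic energy, 29.2 kcal/mol with zero-point energy; the correction is -2.6 kcal/mol. 117 reactions counted for the class: a median correction of -2.0 kcal/mol, four in five between -2.6 kcal/mol and -1.6 kcal/mol. A margin of 0.6 kcal/mol around the electronic barrier less 2.0 kcal/mol took in at least four in five of these reactions: keep it for a further reaction. For this reaction the median correction gives 29.8 kcal/mol, the computed barrier 29.2 kcal/mol: a gap of 0.6 kcal/mol, inside the margin.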